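`Fc1c(F)c(F)c([C:2]([CH:3]=[C:5]=[O:6])=[O:4])c(F)c1F.CO[C:10]#[CH:8]`

Two bonds have to be made here: O4-C10 and C5-C8. Nothing breaks outright. O4-C2 drops to a single bond, C2-C3 rises to a double bond, C3-C5 drops to a single bond, and C10-C8 goes from triple to double. The whole change, drawn for the pentafluorophenyl member: `Fc1c(F)c(F)c([C:2]([CH:3]=[C:5]=[O:6])=[O:4])c(F)c1F.CO[C:10]#[CH:8]>>CO[c:10]1[o:4][c:2](-c2c(F)c(F)c(F)c(F)c2F)[cH:3][c:5](=[O:6])[cH:8]1`. The drawn product `COc1cc(=O)cc(-c2c(F)c(F)c(F)c(F)c2F)o1` carries a six-membered ring with one oxygen in it.

The alkyne `C#COC` is common to both reactions. The other partner changes in one group, the one on C2: pentafluorophenyl in `[O:6]=[C:5]=[CH:3][C:2](=[O:4])c1c(F)c(F)c(F)c(F)c1F`, 2-chlorophenyl in `[O:6]=[C:5]=[CH:3][C:2](=[O:4])c1ccccc1Cl`. C2 forms no new bond itself, but it is directly attached to O4, which does. C5, the other bond-forming atom of this partner, lies two bonds from C2, through C3.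

Open questions for these notes. Does swapping the group move the barrier, and by how much? Does it touch O4-C10, the bond nearest the group, or C5-C8 as well? What happens to the charge on O4?

Convention for the energies: barriers are counted from the separated molecules; unless something else is named they are given in electronic energy, in the gas phase, at ωB97M-V/def2-TZVP//B3LYP-D3(BJ)/def2-SVP. In the calculation, going from the pentafluorophenyl member to the 2-chlorophenyl member raises the barrier in electronic energy above the separated molecules at ωB97M-V/def2-TZVP//B3LYP-D3(BJ)/def2-SVP in the gas phase by 1.9 kcal/mol, from 7.7 kcal/mol to 9.6 kcal/mol.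

Now each transition state, with one definition to keep in mind: charges are IAO charges and bond orders are Wiberg bond orders in the IAO basis, at B3LYP-D3(BJ)/def2-SVP. Take O4-C10, the new bond next to the group, and set it beside C5-C8: at the transition state of the pentafluorophenyl member, O4-C10 is less advanced than C5-C8. Then the 2-chlorophenyl member: at the transition state of the 2-chlorophenyl member, C5-C8 is further along than O4-C10.

O4 is bonded to C2, and its charge is the next thing to look at. In the computed structures, the charge on O4 at the transition state of the 2-chlorophenyl member, -0.50 e, is more negative than that at the transition state of the pentafluorophenyl member, -0.47 e.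

For overall progress and the remaining reacting atoms, the two members are about the same in the mean share of their change in bond order that the two forming bonds have made, the charge on C5, the charge on C10, the charge on C8 and the synchronicity, all at the transition state. As for where on the path the saddle point sits, the transition state is early in both members.

At the end of the step, the reaction energy in electronic energy between the separate, relaxed molecules of the two sides at ωB97M-V/def2-TZVP//B3LYP-D3(BJ)/def2-SVP in the gas phase for the pentafluorophenyl member, -71.3 kcal/mol, and that for the 2-chlorophenyl member, -70.8 kcal/mol, are about the same.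

Last, the two barriers again, for comparison with the figures above: the barrier in electronic energy above the separated molecules at B3LYP-D3(BJ)/def2-SVP in the gas phase for the pentafluorophenyl member, 1.2 kcal/mol, is lower than that for the 2-chlorophenyl member, 2.8 kcal/mol.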